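Picture what the forecaster had in front of it: two drawn molecules, the list of bonds that change, and the question. It had no energy, no length and no optimised geometry. Look at the drawings yourself. Partner A is `[CH2-:2]/[N+:1](C)=[CH:4]/C#N`, which bears N1, C2 and C4, and partner B is `[CH:5]#[C:7]SC`, which bears C5 and C7. In partner A, N1 carries a formal positive charge and a methyl group, C2 is a methylene end with a formal negative charge, and C4 bears the cyano group. In partner B, C5 is the end of the alkyne that bears hydrogen, and C7 is the carbon joined to sulfur. C4-C7 forms and C2-C5 forms, so a five-membered ring closes, giving `CSC1=CCN(C)[C@H]1C#N`.

How did the reasoning run from there? The forecaster reasoned that the sulfur would push electron density toward C5 and would stabilise developing character at C7. It thought that joining the nucleophilic C2 to C5 would be the orientation in which the charges are mismatched. C4-C7 was therefore expected to be the tighter of the two contacts at the saddle point, and C2-C5 was expected to be the more open one. On the height of the climb, the forecaster argued that a reactive dipole and a strongly energy-releasing ring closure should keep the barrier down, but that this alkyne should be a reluctant partner for such a dipole. The forecaster concluded that the transition state should come early, with both new bonds still stretched.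

Now turn to the optimised saddle point, which has a single imaginary frequency of 299i cm-1. How long is the contact at the cyano-bearing carbon? The geometry has a C4-C7 distance of 2.60 Å at the transition state, and the forecast of 2.22 Å for C4-C7 came out 0.38 Å too short. And the contact at the methylene end? There you find a C2-C5 distance of 2.34 Å; for this distance, the forecast of 2.50 Å for C2-C5 came out 0.16 Å too long.

Next you need to know what a bond order means in this case: the bond orders are of Wiberg's kind, in the IAO basis and the charges are IAO charges, at B3LYP-D3(BJ)/def2-SVP. Counted that way, C4-C7 has covered 16% of the way to its product bond order at the transition state, and C2-C5 has covered 23% of the way to its product bond order. On average the two forming bonds stand at 19% of their change in bond order. On where the saddle point lies along the path, the blind forecast that the transition state would be early holds: this is an early transition state.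

That leaves the energy, and a convention has to come before any value: what follows is electronic energy at ωB97M-V/def2-TZVP on geometries from B3LYP-D3(BJ)/def2-SVP in the gas phase wherever nothing else is named, with each barrier counted from the separated molecules. How high is the climb, then? The computed profile has a barrier in electronic energy above the separated molecules at ωB97M-V/def2-TZVP//B3LYP-D3(BJ)/def2-SVP in the gas phase that comes to 0.1 kcal/mol. The blind forecast of 13.0 kcal/mol for the barrier in electronic energy above the separated molecules at ωB97M-V/def2-TZVP//B3LYP-D3(BJ)/def2-SVP in the gas phase came out 12.9 kcal/mol too high.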